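`C[N+:8](=[CH2:1])[CH2-:6].Fc1cccc(C[C:9]#[CH:5])c1`

I start with the ring of reacting atoms at the saddle point: five atoms, C1, N8, C6, C9 and C5. Now the step as drawn: `C[N+:8](=[CH2:1])[CH2-:6].Fc1cccc(C[C:9]#[CH:5])c1>>C[N:8]1[CH2:1][CH:5]=[C:9](Cc2cccc(F)c2)[CH2:6]1`. I read the left side. N8 carries a methyl group and the formal plus charge. It is double-bonded to C1 and single-bonded to C6, and C6 carries the formal minus charge. In the other partner, C5 is the terminal alkyne carbon with its hydrogen. C9 is the inner alkyne carbon, and it carries a methylene group that leads to the fluorinated benzene ring. I read the right side. C1-C5 forms. C6-C9 forms. C1-N8 drops to a single bond. C5 and C9 are drawn with a triple bond on the left and a double bond on the right. The drawn product holds a five-membered ring with N8 in it.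

The step drawn here, read from left to right, is a 1,3-dipolar cycloaddition of an azomethine ylide to an alkyne.

I fix the geometries next. The saddle point and the minima on both sides were optimised at B3LYP-D3(BJ)/def2-SVP. Every other level is a single point on those geometries. That leaves me three questions. How high is the barrier at the geometry's own level? What does each other level give for this saddle point? How far does each value stand from the geometry's own?

Unless something else is named, an energy here is an electronic energy at B3LYP-D3(BJ)/def2-SVP in the gas phase and a barrier is counted from the complex of the two partners. I begin at home, where the calculation has a 3.1 kcal/mol barrier at B3LYP-D3(BJ)/def2-SVP in the gas phase, in electronic energy, above the complex of the two partners. My next single point brings a 3.4 kcal/mol barrier at B3LYP/6-31G(d)//B3LYP-D3(BJ)/def2-SVP in the gas phase, in electronic energy, above the complex of the two partners. I keep that basis set and turn to the level with the dispersion term, which has a 2.5 kcal/mol barrier at B3LYP-D3(BJ)/6-31G(d)//B3LYP-D3(BJ)/def2-SVP in the gas phase, in electronic energy, above the complex of the two partners. The third single point brings a 3.5 kcal/mol barrier at M06-2X/6-31G(d)//B3LYP-D3(BJ)/def2-SVP in the gas phase, in electronic energy, above the complex of the two partners. The final one brings a 5.4 kcal/mol barrier at ωB97X-D/6-311+G(d,p)//B3LYP-D3(BJ)/def2-SVP in the gas phase, in electronic energy, above the complex of the two partners.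

Now the other end of the path: what does the closed ring cost or pay at each level? I begin at home again, with a reaction energy of -79.7 kcal/mol at B3LYP-D3(BJ)/def2-SVP in the gas phase, in electronic energy, between the minima at the two ends of the path. In the same order, the next entry is a reaction energy of -84.3 kcal/mol at B3LYP/6-31G(d)//B3LYP-D3(BJ)/def2-SVP in the gas phase, in electronic energy, between the minima at the two ends of the path. After it I write down a reaction energy of -83.0 kcal/mol at B3LYP-D3(BJ)/6-31G(d)//B3LYP-D3(BJ)/def2-SVP in the gas phase, in electronic energy, between the minima at the two ends of the path. The third single point brings a reaction energy of -86.1 kcal/mol at M06-2X/6-31G(d)//B3LYP-D3(BJ)/def2-SVP in the gas phase, in electronic energy, between the minima at the two ends of the path. The final one brings a reaction energy of -82.4 kcal/mol at ωB97X-D/6-311+G(d,p)//B3LYP-D3(BJ)/def2-SVP in the gas phase, in electronic energy, between the minima at the two ends of the path.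

That leaves my third question, and I return to the barrier. I hold each single point against home, one at a time. I take the same order again. Here is the opening comparison: set against B3LYP-D3(BJ)/def2-SVP, B3LYP/6-31G(d)//B3LYP-D3(BJ)/def2-SVP moves the barrier, counted from the complex of the two partners, by 0.3 kcal/mol: the two values count as about the same; both barriers are in electronic energy in the gas phase. I turn to the second single point. Set against B3LYP-D3(BJ)/def2-SVP, B3LYP-D3(BJ)/6-31G(d)//B3LYP-D3(BJ)/def2-SVP moves the barrier, counted from the complex of the two partners, by 0.6 kcal/mol: the two values count as about the same; both barriers are in electronic energy in the gas phase. I turn to the third. Set against B3LYP-D3(BJ)/def2-SVP, M06-2X/6-31G(d)//B3LYP-D3(BJ)/def2-SVP moves the barrier, counted from the complex of the two partners, by 0.4 kcal/mol: the two values count as about the same; both barriers are in electronic energy in the gas phase. One single point remains. Set against B3LYP-D3(BJ)/def2-SVP, ωB97X-D/6-311+G(d,p)//B3LYP-D3(BJ)/def2-SVP raises the barrier, counted from the complex of the two partners, by 2.3 kcal/mol; both barriers are in electronic energy in the gas phase.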